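The bonds to be made can be read straight from the scheme: `[CH:2]#[N+:6][CH2-:8].FC[C:7]#[CH:3]>>FC[C:7]1=[CH:3][CH2:8][N:6]=[CH:2]1`. As drawn, from left to right, this step is a 1,3-dipolar cycloaddition of a nitrile ylide to an alkyne. Two bonds form, C2-C7 and C8-C3, and the drawing marks no bond as breaking.

Start with the ylide, `[CH:2]#[N+:6][CH2-:8]`. It is a chain of three heavy atoms, C2, N6 and C8. C2 carries one hydrogen and is tied to N6 by a triple bond. N6 carries the formal positive charge. C8 is a methylene end with two hydrogens and the formal negative charge, joined to N6 by a single bond.

The other partner, `[CH:3]#[C:7]CF`, is a terminal alkyne. C3 is the end carbon and carries one hydrogen. C7 is the inner carbon, and it bears the fluoromethyl group, a carbon with two hydrogens and one fluorine. That group is the one substituent on any of the reacting atoms; everything else attached to them is hydrogen.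

Now pair up the ends. C2 of the ylide joins C7, the substituted alkyne carbon, and the methylene end C8 joins C3, the carbon with the hydrogen. Each end of the ylide is thus tied to one end of the alkyne, and the chain closes on itself.

The product, `FC[C:7]1=[CH:3][CH2:8][N:6]=[CH:2]1`, is a five-membered ring with one nitrogen in it. Three ring atoms come from the ylide and two from the alkyne. Walking round it by label, C7 is double-bonded to C3, C3 is singly bonded to C8, C8 is singly bonded to N6, N6 is double-bonded to C2, and C2 is singly bonded to C7. C7-C3 is a triple bond in the alkyne and a double bond in the product. The triple bond of the ylide likewise appears as the double bond between N6 and C2. The product as drawn carries no formal charges. The fluoromethyl group stands on C7, the ring carbon between C2 and C3. C8 is now a ring methylene between N6 and C3, and C2 and C3 each still carry their one hydrogen.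

A bond's progress is the share made of its change in Wiberg bond order from end to end of the path; the energies, electronic, in the gas phase, at B3LYP-D3(BJ)/def2-SVP, count from the complex of the two partners. 7.5 kcal/mol is the barrier, -90.2 kcal/mol the reaction energy. At the saddle point C2-C7 measures 2.48 Å (bond order 0.19) and C8-C3 measures 2.41 Å (bond order 0.23). The 207 steps of its class, computed alike, have a median of 19% for how far the two forming bonds have come at the saddle point, and eight of ten lie between 16% and 20%; here it is 19% on the mean: this step lies at that median. These steps split at their median reaction energy, -86.8 kcal/mol: the more downhill half has its saddle points at a median of 18%, the other half at 19%: within a point of each other: in this class the two halves do not part; this step is of the more downhill half. The 167 classes computed alike, cut in three by their median reaction energies: in the most downhill third (-107.9 kcal/mol to -35.0 kcal/mol) the classes' saddle points lie at a median of 26%, in the middle third at 39%, in the third at the uphill end (-7.8 kcal/mol to +38.4 kcal/mol) at 51%; this step's class, at -86.8 kcal/mol, is of the first third; for related steps textbooks know this direction, the more downhill the earlier the saddle point, as the Hammond postulate. Eight of ten or more of the steps of this step's class keep within 3 points of its median; allow for as much on a next step of the class.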